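Which groups sit on or next to the reacting atoms of `[CH2:7]=[O+:5][O-:2].COc1ccccc1[CH:4]=[CH2:3]>>COc1ccccc1[C@@H:4]1[O:2][O:5][CH2:7][CH2:3]1`? C4 carries one hydrogen and an aryl ring, and that ring has a methoxy group ortho to C4. Its neighbour C3 is a methylene end. C7 carries two hydrogens and no other group. Its neighbour O5 bears the formal positive charge, and O2 bears the formal negative charge.

The step drawn here, read from left to right, is a 1,3-dipolar cycloaddition of a carbonyl oxide to an alkene.

What is each molecule? On the left stand two molecules: the carbonyl oxide, a chain of C7, O5 and O2, and the alkene, a styrene with the methoxy group described above. On the right stands one molecule, a five-membered ring running C4, O2, O5, C7, C3 and back to C4.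

Which bonds are new, and which lose their double character? Two bonds form: C7-C3 joins the two carbon ends, and O2-C4 joins the terminal oxygen to the aryl-bearing carbon. C7-O5 drops to a single bond, and C3-C4 drops to a single bond.

What does the product drawing show at C4? Hydrogen, the aryl ring, O2 and C3 are four different substituents there, and one configuration is drawn at that centre.

Electronic energies in the gas phase are used throughout; by reaction energy is meant the difference between the separate, relaxed molecules of the two sides; only the level of the energy changes: the geometries are those of B3LYP-D3(BJ)/def2-SVP.

The reaction energy of this step is -67.7 kcal/mol at B3LYP-D3(BJ)/def2-SVP, -60.8 kcal/mol at B3LYP-D3(BJ)/def2-TZVP: a shift of +6.9 kcal/mol.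

Over 241 counted steps of this class, the shift has its median at +7.1 kcal/mol; +6.5 kcal/mol to +8.1 kcal/mol holds eight of ten; this step is among those counted and lies inside that span.

On a further step of the class, add 7.1 kcal/mol to the value at B3LYP-D3(BJ)/def2-SVP, and the result estimates its reaction energy at B3LYP-D3(BJ)/def2-TZVP, with a margin of 1.0 kcal/mol, that span's farthest reach from its median; what the margin covers is the shift's spread among the counted steps, not the error of either level.

For this step the rule yields -67.7 kcal/mol plus 7.1 kcal/mol, that is -60.6 kcal/mol; the calculation at B3LYP-D3(BJ)/def2-TZVP has -60.8 kcal/mol, 0.2 kcal/mol away, inside the margin. With the geometries unchanged, a better level, ωB97M-V/def2-TZVP, gives this step a reaction energy of -72.2 kcal/mol.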